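Start with the drawing and put your finger on the reacting atoms: `C[c:3]1oc(=O)[cH:7][cH:1][cH:2]1.OC[C:6]#[CH:5]>>C[C@@:3]12OC(=O)[C@@H:7]([CH:1]=[CH:2]1)[C:6](CO)=[CH:5]2`. In the ring of `C[c:3]1[cH:2][cH:1][cH:7]c(=O)o1`, C3 carries the methyl group and is bonded to the ring oxygen, while C7 stands next to the carbonyl carbon. In `[CH:5]#[C:6]CO`, C6 carries the hydroxymethyl group and C5 is the terminal carbon with its hydrogen. Two bonds form, C7-C6 and C3-C5. The drawn product has a double bond between C1 and C2 and another between C6 and C5. The step drawn here, read from left to right, is a Diels-Alder reaction of a 2-pyrone with an alkyne.

What would you say from the drawing alone? Here is what a forecaster expected. The forecaster argued that both new bonds would form through one cyclic transition state, so the path would run in one stage. The forecaster judged the alkyne a reluctant partner, since its hydroxymethyl group would be neither strongly withdrawing nor strongly donating. It reasoned that breaking up the delocalization of the pyrone ring would cost energy as well. The forecaster thought that both features would raise the barrier. The forecaster reasoned that C3 would be electron-rich and C7 electron-poor (a mistake, since in this pyrone C7 is the electron-rich end and C3 the electron-poor one), and that C3 would reach toward the exposed terminal C5. The forecaster expected C3-C5 to change before C7-C6. The forecaster concluded that an exothermic reaction would keep the transition state central.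

Now follow the path with the calculation. The level is B3LYP-D3(BJ)/def2-SVP in the gas phase and the energies are given in electronic energy, unless something else is named; a barrier is counted from the complex of the two partners. Bond orders are Wiberg bond orders in the IAO basis.

How many stages does the path have? The blind forecast that the path would run in one stage holds: the path runs in one stage.

Keep your eye on C7-C6 and C3-C5: at 26% of the stretch of the path in which the bonds change the electronic energy at B3LYP-D3(BJ)/def2-SVP in the gas phase is 22.1 kcal/mol above the complex of the two partners, with C7-C6 at 2.44 Å (bond order 0.15), C3-C5 at 2.31 Å (0.19).

Where does the transition state lie? The transition state comes at 41% of the stretch of the path in which the bonds change. As for its position, the blind forecast that the transition state would be central does not hold: the two forming bonds have made 34% of their change in bond order at the transition state, on average: by that measure (under 40% early, over 60% late) it is early; where it lies on the way, in per cent of the stretch, is another measure.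

How high is that pass? The calculation gives a barrier in electronic energy above the complex of the two partners at ωB97M-V/def2-TZVP//B3LYP-D3(BJ)/def2-SVP in the gas phase that comes to 26.8 kcal/mol. Beside it stands a barrier in electronic energy above the complex of the two partners at B3LYP-D3(BJ)/def2-SVP in the gas phase that comes to 24.8 kcal/mol. The blind forecast of 30.0 kcal/mol for the barrier in electronic energy above the complex of the two partners at B3LYP-D3(BJ)/def2-SVP in the gas phase came out 5.2 kcal/mol too high.

Do the two bonds change together or one after the other? C3-C5 is half changed at 49% of the stretch of the path in which the bonds change, and C7-C6 is half changed at 55% of that stretch. On the sequence, the blind forecast that C3-C5 would change before C7-C6 along the path has the numbers leaning its way: they put C3-C5 ahead, though not by enough on every measure for a firm call.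

Now look again at C7-C6 and C3-C5: at 100% of the stretch of the path in which the bonds change the electronic energy at B3LYP-D3(BJ)/def2-SVP in the gas phase is 18.5 kcal/mol below the complex of the two partners, with C7-C6 at 1.63 Å (bond order 0.90), C3-C5 at 1.59 Å (0.95). The point at 100% of that stretch is not the path's end: its energy stands 12.4 kcal/mol above the minimum at the product end of the path. The step as a whole carries a -30.9 kcal/mol reaction energy in electronic energy between the minima at the two ends of the path at B3LYP-D3(BJ)/def2-SVP in the gas phase.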